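A: Begin with what the forecaster could see: the drawn structures, the list of bonds that change, the method and the medium. What stayed hidden was every number of the calculation. The reactant is `[H]/N=[CH:2]\[CH2:7][CH:9](C)[O:6]C`, and it goes to `C=CC` and `[H]/N=C\OC`.

B: Read me the bonds from the drawing.

A: The methoxy oxygen O6 sits on C9. C9 is joined to C7, and C7 to the imine carbon C2. In this step C2-O6 forms. C7-C2 breaks. C9-O6 breaks. C9-C7 rises to a double bond, and that gives the alkene.

B: So the reacting atoms close a ring of four. What did the forecaster make of that?

A: The forecaster reasoned that orbital overlap in so small a cyclic array would be poor. It thought that much bonding would be given up at the top before new bonding could pay for it. The forecaster argued that the imine nitrogen might take up some electron density as O6 approaches. It reasoned that the methyl group on C9 should steady positive character there, and that the lone pairs of the oxygen could let it bridge the two carbons. These helpers were expected to bring the barrier down somewhat, but the forecaster concluded that the climb would still be steep.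

B: And the geometry?

A: The forecaster expected the new carbon-oxygen bond to be still long at the top, since it pictured a process led by bond breaking with charge separation. It thought that the carbon-carbon bond would be well stretched, since it judged both products to be stable molecules. With both features in mind and a reaction energy that it assumed to be near zero, the forecaster guessed a central transition state.

B: Then let us go through the geometry of the optimised saddle point.

A: In the ring of four, the calculation finds a C2-O6 distance of 1.60 Å at the transition state. The forecast of 1.95 Å for C2-O6 was 0.35 Å too long.

B: What about the carbon-carbon bond?

A: It starts from a C7-C2 distance of 1.52 Å at the reactant end of the path, and the saddle point has a C7-C2 distance of 1.77 Å at the transition state. On this length, the forecast of 2.15 Å for C7-C2 was 0.38 Å too long.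

B: How high is the climb? Give the convention too.

A: Throughout, energies are given in electronic energy at ωB97M-V/def2-TZVP//B3LYP-D3(BJ)/def2-SVP in the gas phase, unless something else is named, and a barrier is counted from the minimum at the reactant end of the path. The step comes with a 76.3 kcal/mol barrier in electronic energy above the minimum at the reactant end of the path at ωB97M-V/def2-TZVP//B3LYP-D3(BJ)/def2-SVP in the gas phase. For the height, the blind forecast of 62.0 kcal/mol for the barrier in electronic energy above the minimum at the reactant end of the path at ωB97M-V/def2-TZVP//B3LYP-D3(BJ)/def2-SVP in the gas phase was 14.3 kcal/mol too low.

B: How far have the bonds come at the top?

A: A word on definitions: the charges are IAO charges and the bond orders are of Wiberg's kind, in the IAO basis, at B3LYP-D3(BJ)/def2-SVP. C2-O6 stands at 61% of its change in bond order at the transition state, and C9-O6 stands at 62% of its change in bond order. C7-C2 stands at 36% of its change in bond order. On average the three forming and breaking bonds stand at 53% of their change in bond order.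

B: Where does that place the saddle point on the path?

A: The blind forecast that the transition state would be central holds: this is a central transition state.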